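Which bonds change in the step `CN(C)C(=O)[C@:8]12[CH:4]=[CH:2][C@H:11]([CH2:9][CH2:1]1)[C:6](C#N)=[C:5]2C#N>>CN(C)C(=O)[c:8]1[cH:4][cH:2][cH:11][c:6](C#N)[c:5]1C#N.[CH2:9]=[CH2:1]`, and what barrier does the calculation give for it? C8 is a bridgehead carbon with no hydrogen: it bears the dimethylamide group, through the amide carbonyl carbon, and is bonded to C1, C4 and C5. C11, the other bridgehead, bears one hydrogen and is bonded to C2, C6 and C9. C5 and C6 each bear a cyano group and are joined by a double bond, with C5 on C8 and C6 on C11. C4 and C2 each bear one hydrogen and are joined by the second double bond, with C4 on C8 and C2 on C11. C1 and C9 are methylene carbons joined by a single bond, with C1 on C8 and C9 on C11. Three two-carbon bridges span the two bridgeheads.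

The step drawn here, read from left to right, is a retro-Diels-Alder loss of an alkene from a bicyclooctadiene to an arene.

The two bonds that break are C8-C1 and C11-C9, one at each bridgehead. C9-C1 rises to a double bond, and that bridge leaves as ethene, `C=C`, with two hydrogens on each carbon. C8-C4, C8-C5, C2-C11 and C11-C6, single bonds in the reactant, each gain double-bond character. C4-C2 and C6-C5, the double bonds as drawn in the reactant, become ring bonds of the arene. The six carbons left behind make up the new six-membered arene ring of `CN(C)C(=O)[c:8]1[cH:4][cH:2][cH:11][c:6](C#N)[c:5]1C#N`, which carries the dimethylamide group on C8, cyano groups on C5 and C6, and one hydrogen each on C11, C2 and C4.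

The geometries come from B3LYP-D3(BJ)/def2-SVP; the barriers, electronic energies in the gas phase, count from the reactant at its lowest located minimum. Between B3LYP-D3(BJ)/def2-SVP and B3LYP-D3(BJ)/def2-TZVP this step's barrier moves by -2.7 kcal/mol: from 29.6 kcal/mol to 26.9 kcal/mol. Over 78 steps of the class, computed alike, that change has a median of -2.5 kcal/mol; its middle eight tenths run from -2.8 kcal/mol to -2.1 kcal/mol: this step lies inside that span. Add the class's median to a barrier at B3LYP-D3(BJ)/def2-SVP: in eight of ten or more of these steps the sum lay within 0.4 kcal/mol of the barrier at B3LYP-D3(BJ)/def2-TZVP; on a next step of the class allow for as much. This step's own sum, 27.1 kcal/mol, misses its barrier at B3LYP-D3(BJ)/def2-TZVP by 0.2 kcal/mol: within the allowance. With the geometries unchanged, a better level, ωB97M-V/def2-TZVP, gives this step a barrier of 36.2 kcal/mol.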